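In the drawn reaction `C[C@H:7]1[O:1][C:6](=O)[CH2:5][CH:4]=[C:3]1c1ccc(Br)cc1>>C/[CH:7]=[C:3](\c1ccc(Br)cc1)[CH:4]=[CH2:5].O=[C:6]=[O:1]`, a methyl group and one hydrogen sit on C7, an aryl ring with a bromine opposite its point of attachment sits on C3, and a carbonyl oxygen sits on C6. As drawn, from left to right, this step is a retro-hetero-Diels-Alder loss of carbon dioxide from a 3,6-dihydro-2-pyranone to a diene.

The left side is a single molecule, `C[C@H:7]1[O:1][C:6](=O)[CH2:5][CH:4]=[C:3]1c1ccc(Br)cc1`, a cyclic ester whose six-membered ring holds five carbons and one oxygen. In that ring, O1 links C7 to the carbonyl carbon C6, and C6 is bonded to C5, a methylene carbon. C5 is bonded to C4, which carries one hydrogen and a double bond to C3, and C3 is bonded to C7.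

The right side holds two separate molecules. One is the open-chain diene `[CH2:5]=[CH:4]/[C:3](=[CH:7]/C)c1ccc(Br)cc1`, whose four-carbon backbone runs C7, C3, C4, C5, with the methyl group on C7 and with C5 as a methylene end. The other is carbon dioxide, `O=[C:6]=[O:1]`, made up of C6, O1 and the carbonyl oxygen of the ester.

Two bonds break: C5-C6 and C7-O1. C5-C4 rises to a double bond. C3-C7 rises to a double bond. O1-C6 rises to a double bond. C4-C3 drops to a single bond. The stereocentre drawn at C7 is gone on the right side, where C7 is an alkene carbon and the diene is drawn with its methyl group and aryl ring on the same side of C3-C7.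

Both levels are run on one set of geometries, from B3LYP-D3(BJ)/def2-SVP; all energies are electronic energies in the gas phase; a reaction energy is the difference between the separate, relaxed molecules of the two sides. The reaction energy of this step is -0.1 kcal/mol at B3LYP/def2-SVP, 4.2 kcal/mol at B3LYP-D3(BJ)/def2-SVP: a shift of +4.3 kcal/mol; the reaction energy's sign turns between the two levels. For this class (492 counted steps), the median shift is +4.3 kcal/mol, with eight of ten between +3.6 kcal/mol and +5.9 kcal/mol; among those counted, this step lies inside that span. Given a further step of the class, the class's rule gives its reaction energy at B3LYP-D3(BJ)/def2-SVP as the one at B3LYP/def2-SVP plus 4.3 kcal/mol, usually to within 1.6 kcal/mol (how far the span above reaches from its median); it is the shift's spread that the margin measures: how near either level comes to the true value is another matter. On this step -0.1 kcal/mol plus 4.3 kcal/mol gives 4.2 kcal/mol, which is the value computed at B3LYP-D3(BJ)/def2-SVP to the tenth.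

How often such an estimate holds was counted on some computed cases of the class; for further cases it may hold less often.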